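Two bonds have to be broken in `CC(=O)[C:7]1=[CH:2][C@@H:3](C)[O:8][C:6](=O)[CH2:1]1>>CC(=O)[C:7](/[CH:2]=[CH:3]\C)=[CH2:1].O=[C:6]=[O:8]`: C1-C6 and C3-O8.

As drawn, from left to right, this step is a retro-hetero-Diels-Alder loss of carbon dioxide from a 3,6-dihydro-2-pyranone to a diene.

The reactant, `CC(=O)[C:7]1=[CH:2][C@@H:3](C)[O:8][C:6](=O)[CH2:1]1`, is a six-membered cyclic ester whose ring runs from C7 through C2, C3, O8, C6 and C1 and back to C7. C6 is the carbonyl carbon of the ester group: it carries the exocyclic oxygen and is bonded to O8 in the ring and to C1. C1 is a methylene carbon, the link between C6 and C7. C7 and C2 are joined by the only carbon-carbon double bond of the ring. C2 bears one hydrogen, and C7 bears an acetyl group, so a ketone carbonyl stands directly on that double bond. C3 is the stereocentre of the ring: it bears a methyl group and a hydrogen, and it is bonded to C2 and O8.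

Breaking C1-C6 and C3-O8 cuts the ring in two places. One fragment holds C6, O8 and the exocyclic oxygen, and it is carbon dioxide, `O=[C:6]=[O:8]`. In this fragment O8-C6 rises to a double bond. The other fragment holds the four carbons C1, C7, C2 and C3 as an open chain, `CC(=O)[C:7](/[CH:2]=[CH:3]\C)=[CH2:1]`. Along this chain C1-C7 rises to a double bond, C7-C2 drops to a single bond, and C2-C3 rises to a double bond. The one double bond of the ring, between C7 and C2, thus gives way to two double bonds, one on each side of it, and these make up the diene.

The substituents stay where they were drawn. The acetyl group is on C7 in both the reactant and the diene, at an inner carbon of the new four-carbon unit. The methyl group is on C3 in both, at one end of that unit, and C3 is now an alkene carbon with one hydrogen, so the stereocentre of the reactant is gone. At the other end stands C1, a terminal methylene with two hydrogens. C2, the second inner carbon, keeps its one hydrogen.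

How far a bond has come means the share that it has made of its change in Wiberg bond order between the path's two ends; energies are electronic, at B3LYP-D3(BJ)/def2-SVP, in the gas phase, counted from the minimum at the reactant end of the path.

The step has a barrier of 43.0 kcal/mol and a reaction energy of +0.4 kcal/mol.

The saddle point in numbers: C1-C6 1.76 Å (bond order 0.62) and C3-O8 2.26 Å (bond order 0.24).

At the saddle point the two breaking bonds have come 55% of their way on the mean; its class, 409 steps computed alike, has a median of 53%, with eight of ten from 50% to 56%: this step lies at the upper edge of that span.

Up to a reaction energy of -0.4 kcal/mol, their median, these steps make up the half with the lower reaction energies, with saddle points at a median of 53%; the other half at 54%: in this class the two halves do not part clearly; this step is of the half with the higher reaction energies.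

Its class beside two others computed alike, in the order of their median reaction energies; each gives that median and the median of how far the bonds have come at the saddle points: 196 steps of the kind a retro-Diels-Alder loss of dinitrogen from the bicyclic adduct of an azine and an alkene: -35.2 kcal/mol, 39%; 36 steps of the kind a transfer of two hydrogens from an amine borane to an imine: -19.1 kcal/mol, 38%; this step's own class, 409 steps: -0.4 kcal/mol, 53%.

In 0 of every 100 steps of this step's class the bond that stands in C1-C6's place is further along at the saddle point than the one in C3-O8's, in 100 the other way round; in 0 the two are level or no call can be made; in this step C3-O8 is the further along.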